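Note to self, groups off the drawing of `CC(C)(C)[C:2]1=[C:3](C(F)F)[C:6](=[O:7])[C:9](=[O:5])[O:8]1>>CC(C)(C)[C:2]([C:3](C(F)F)=[C:6]=[O:7])=[O:8].[C-:9]#[O+:5]`: a tert-butyl group sits on C2, a difluoromethyl group sits on C3, and the carbonyl oxygens are O7 on C6 and O5 on C9.

The step drawn here, read from left to right, is a loss of carbon monoxide from a furan-2,3-dione to an alpha-oxoketene.

The reactant `CC(C)(C)[C:2]1=[C:3](C(F)F)[C:6](=[O:7])[C:9](=[O:5])[O:8]1` is a five-membered ring with one oxygen in it. Going round from that oxygen: O8 is bonded to C2, C2 is double-bonded to C3, C3 is singly bonded to C6, C6 is singly bonded to C9, and C9 is bonded back to O8. So the ring holds two adjacent carbonyl carbons, with C6 as a ketone carbon and C9 as the carbonyl carbon of the ring ester.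

Two bonds break: O8-C9 and C9-C6. These are the only two ring bonds at C9, so C9 departs with O5 as carbon monoxide, `[C-:9]#[O+:5]`, and the ring is gone. C9-O5 rises to a triple bond, and this small molecule is drawn with formal charges, minus on C9 and plus on O5. Nothing forms between atoms that were unbonded to begin with.

The other product is the open chain `CC(C)(C)[C:2](=[O:8])[C:3](=[C:6]=[O:7])C(F)F`. O8-C2 rises to a double bond, which makes O8 a ketone oxygen on C2, next to the tert-butyl group. C3-C2 drops to a single bond, and C6-C3 rises to a double bond. C6 now bears just two double bonds, one to C3 and one to O7, and C6-O7 is drawn double on both sides of the arrow. C3 still carries the difluoromethyl group. No bond inside either substituent changes as drawn.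

B3LYP-D3(BJ)/def2-SVP, gas phase, for energies, geometries and harmonic frequencies alike; in this class one molecule passes through the saddle point, and both barriers count from the reactant at its lowest located minimum. The energy that vibrations keep at absolute zero, the zero-point energy, differs between starting point and saddle point: that difference is added. In electronic energy 34.4 kcal/mol, with zero-point energy 31.6 kcal/mol: this reaction's correction comes to -2.8 kcal/mol. In the 313 reactions counted for this class the median correction is -2.8 kcal/mol, four in five from -3.0 kcal/mol to -2.5 kcal/mol. For a further reaction of the class: its electronic barrier less 2.8 kcal/mol, margin 0.3 kcal/mol: enough in at least four of five counted reactions. Here: 34.4 kcal/mol less 2.8 kcal/mol leaves 31.6 kcal/mol, against 31.6 kcal/mol computed: 0.0 kcal/mol apart, inside the margin.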